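Which bonds have to be made and broken in `CC[S:2]([CH2:4][CH3:7])=[N:9]C(=O)CC#N>>[CH2:7]=[CH2:4].CC[S:2][NH:9]C(=O)CC#N`? H7-N9 has to form, while H7-C7 and C4-S2 have to break. As drawn, from left to right, this step is a syn elimination of a sulfilimine over five centres, the nitrogen taking the beta hydrogen, giving an alkene and a sulfenamide. What are you looking at on the left? One molecule, `CC[S:2]([CH2:4][CH3:7])=[N:9]C(=O)CC#N`, whose sulfur S2 carries two ethyl groups and is drawn with a double bond to N9. Which ethyl group reacts? The one labelled in the drawing: its methylene carbon C4 is bonded to S2, and its methyl carbon C7 holds H7. And what does N9 bear? Besides S2 it carries an acyl group, whose carbonyl carbon is joined to a methylene that bears the cyano group. N9 has no hydrogen on the left. What do you find on the right? Two molecules. C4 and C7 leave as ethene, `[CH2:7]=[CH2:4]`. There C7-C4 rises to a double bond. The other molecule, `CC[S:2][NH:9]C(=O)CC#N`, has a single bond between sulfur and nitrogen, and N9 now bears the former H7. Barriers from the reactant at its lowest located minimum, in electronic energy, in the gas phase, on geometries optimised at B3LYP-D3(BJ)/def2-SVP. At B3LYP/def2-SVP this step's barrier is 27.7 kcal/mol, at B3LYP-D3(BJ)/def2-SVP 25.9 kcal/mol: a move by -1.8 kcal/mol. In its class the 95 steps computed alike have a median move of 0.0 kcal/mol; eight of ten of those steps lie between -0.8 kcal/mol and +0.8 kcal/mol: this step lies under the lower end of that span. The class's median move is small, 0.0 kcal/mol, so it is the allowance that counts; for a next step computed alike expect the barrier at B3LYP-D3(BJ)/def2-SVP within 0.8 kcal/mol of its barrier at B3LYP/def2-SVP plus the class's median: among the steps counted the allowance covered eight of ten or more. Taken as it is, this step's barrier at B3LYP/def2-SVP misses the one at B3LYP-D3(BJ)/def2-SVP by 1.8 kcal/mol; the class's median added gives a sum of 27.7 kcal/mol, 1.8 kcal/mol away: outside the allowance. This step belongs to the 95 steps counted. This step's barrier is better taken from ωB97M-V/def2-TZVP, which on the same geometries gives 37.3 kcal/mol.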